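Which of all these numbers is the barrier of my reaction?

Start with what the drawing shows: `COC(=O)[N:6]=[N+:2]=[N-:9].COC(=O)C[C:4](C)=[CH2:5]>>COC(=O)C[C@:4]1(C)[N:6](C(=O)OC)[N:2]=[N:9][CH2:5]1`. On the azide, N6 carries a carbonyl group with a methoxy group on it, N2 stands in the middle and N9 at the end. On the alkene, C4 bears a methyl group and a methylene leading to a methyl ester, and C5 is a bare methylene end. Two bonds form, N6-C4 and N9-C5, and C4-C5 and N6-N2 each drop to a single bond. The product holds a ring of five atoms: C4, N6, N2, N9 and C5.

The step drawn here, read from left to right, is a 1,3-dipolar cycloaddition of an azide to an alkene.

The forecaster reasoned that the azide would have to bend and the alkene substituents would have to pyramidalize. It reasoned that the carbonyl group on N6 would lower that cost, and that the two substituents on C4 would raise it. The forecaster judged that exchanging two pi bonds for two sigma bonds should release energy, and that the new quaternary centre at C4 would return part of it.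

Now we need a convention. The setting, unless another is named: electronic energy, ωB97M-V/def2-TZVP//B3LYP-D3(BJ)/def2-SVP, the gas phase, with a barrier measured from the separated molecules.

On that footing the calculation arrives at a barrier of 19.0 kcal/mol in electronic energy above the separated molecules at ωB97M-V/def2-TZVP//B3LYP-D3(BJ)/def2-SVP in the gas phase. The blind forecast of 22.0 kcal/mol for the barrier in electronic energy above the separated molecules at ωB97M-V/def2-TZVP//B3LYP-D3(BJ)/def2-SVP in the gas phase proved 3.0 kcal/mol too high.

Keep the same saddle point and change the kind of energy. With zero-point energy included, the saddle point stands at a barrier of 20.1 kcal/mol in electronic energy with zero-point energy above the separated molecules at ωB97M-V/def2-TZVP//B3LYP-D3(BJ)/def2-SVP in the gas phase. Enthalpy brings a barrier of 19.4 kcal/mol in enthalpy above the separated molecules at ωB97M-V/def2-TZVP//B3LYP-D3(BJ)/def2-SVP in the gas phase. Free energy with every mode harmonic comes to a barrier of 34.6 kcal/mol in free energy (harmonic, 1 atm) above the separated molecules at ωB97M-V/def2-TZVP//B3LYP-D3(BJ)/def2-SVP in the gas phase.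

The treatment of low modes after Grimme lets each vibration's entropy lie between that of a harmonic oscillator and that of a free rotor, closer to the rotor the softer the vibration, while zero-point energy and enthalpy stay harmonic. That treatment yields a barrier of 34.7 kcal/mol in free energy (low modes after Grimme, 1 atm) above the separated molecules at ωB97M-V/def2-TZVP//B3LYP-D3(BJ)/def2-SVP in the gas phase. At the other standard state, the harmonic treatment stands at a barrier of 32.7 kcal/mol in free energy (harmonic, 1 M) above the separated molecules at ωB97M-V/def2-TZVP//B3LYP-D3(BJ)/def2-SVP in the gas phase. The Grimme treatment on that standard state reaches a barrier of 32.8 kcal/mol in free energy (low modes after Grimme, 1 M) above the separated molecules at ωB97M-V/def2-TZVP//B3LYP-D3(BJ)/def2-SVP in the gas phase.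

Then ask where the count begins. From a second starting point the calculation reaches a barrier of 26.2 kcal/mol in electronic energy above the complex of the two partners at ωB97M-V/def2-TZVP//B3LYP-D3(BJ)/def2-SVP in the gas phase. The free-energy count from the same complex comes to a barrier of 28.5 kcal/mol in free energy (harmonic, 1 M) above the complex of the two partners at ωB97M-V/def2-TZVP//B3LYP-D3(BJ)/def2-SVP in the gas phase.

The two zeros also have a distance of their own. Counted from the complex of the two partners the barrier in electronic energy at B3LYP-D3(BJ)/def2-SVP in the gas phase is 10.7 kcal/mol higher than counted from the separated molecules. Keep basis-set superposition in mind: with a double-zeta basis, partners that sit close use each other's basis functions, so the complex and the saddle point both come out a few kcal/mol too low relative to the separated molecules.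

Where does the step lead? The path delivers a reaction energy of -24.7 kcal/mol in electronic energy between the minima at the two ends of the path at ωB97M-V/def2-TZVP//B3LYP-D3(BJ)/def2-SVP in the gas phase. Its geometry level reports a reaction energy of -20.1 kcal/mol in electronic energy between the minima at the two ends of the path at B3LYP-D3(BJ)/def2-SVP in the gas phase. The separate molecules show a reaction energy of -34.0 kcal/mol in electronic energy between the separate, relaxed molecules of the two sides at ωB97M-V/def2-TZVP//B3LYP-D3(BJ)/def2-SVP in the gas phase. The blind forecast of -26.0 kcal/mol for the reaction energy in electronic energy between the separate, relaxed molecules of the two sides at ωB97M-V/def2-TZVP//B3LYP-D3(BJ)/def2-SVP in the gas phase proved 8.0 kcal/mol too high.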